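`CC(=O)[N-:8]/[N+:9](C)=[N:5]/C1CC1.[CH:6]#[CH:4]>>CC(=O)[N:8]1[N:9](C)[N:5](C2CC2)[CH:6]=[CH:4]1`

`CC/[N:5]=[N+:9](\C)[N-:8]C(C)=O.[CH:6]#[CH:4]>>CC[N:5]1[N:9](C)[N:8](C(C)=O)[CH:4]=[CH:6]1`

The two reactions shown share their class: either one, taken from left to right as drawn, is a 1,3-dipolar cycloaddition of an azimine to an alkyne.

One change between the two structures: the group on N5 is cyclopropyl in the cyclopropyl member and ethyl in the ethyl member. Left-hand side of each reaction: two separate molecules. One is the azimine, an open chain of three nitrogens, N8, N9 and N5 in that order. N8 carries the negative charge and an acetyl group; N9 carries the positive charge and a methyl group. The other is ethyne, with C6 and C4 joined by a triple bond. Right-hand side: one neutral molecule, a five-membered ring of N8, N9, N5, C6 and C4. For both members, two new bonds close that ring: N5-C6 and N8-C4. No drawn bond is lost outright. N5-N9, double on the left, drops to a single bond. C6-C4, triple on the left, is double on the right. The formal charges on N8 and N9 are gone. Now the changed group. On the left-hand side it sits directly on N5, the doubly bonded end of the chain, an atom whose bonds change. On the right-hand side it is still on N5, now a ring atom bonded to N9 and C6.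

Reaction energies are ranked with their signs, the more negative being the lower, and not ranked at 1.0 kcal/mol or less apart; at neither level is a structure relaxed again: reactants and products stand as optimised at B3LYP-D3(BJ)/def2-SVP; neither the kind of energy nor the medium changes: each number is an electronic reaction energy in the gas phase; one definition serves both members: right-hand side less left-hand side, taken between the separate, relaxed molecules of the two sides.

The cyclopropyl member's reaction energy at B3LYP/def2-SVP amounts to -60.0 kcal/mol, the ethyl member's to -61.9 kcal/mol; the two differ by 1.9 kcal/mol, with the ethyl member the lower.

The reaction energies at B3LYP-D3(BJ)/def2-SVP are -66.5 kcal/mol (the cyclopropyl member) and -68.6 kcal/mol (the ethyl member): the ethyl member is lower in reaction energy by 2.1 kcal/mol.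

The difference, the ethyl member's reaction energy less the cyclopropyl member's, is what a formal exchange would cost or give: the ethyl member's reaction forwards together with the cyclopropyl member's backwards.

The step from B3LYP/def2-SVP to B3LYP-D3(BJ)/def2-SVP changes the reaction energy of the cyclopropyl member by -6.5 kcal/mol and that of the ethyl member by -6.7 kcal/mol; that takes the difference from -1.9 kcal/mol to -2.1 kcal/mol: a change of 0.2 kcal/mol.

For 590 counted pairs from 390 reactions of the class, the median sizes are 8.0 kcal/mol for the shift of a reaction energy and 0.5 kcal/mol for the change of a difference; in eight pairs out of ten the change stays at 0.9 kcal/mol or less; ranking is possible at B3LYP/def2-SVP for 477 pairs: at B3LYP-D3(BJ)/def2-SVP the ranking comes out the same in 439, opposite in none, too close to call in 38; the pairs counted for the class include this pair.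

If a pair is a new one of this class, carry the difference at B3LYP/def2-SVP over unchanged; eight times out of ten the difference at B3LYP-D3(BJ)/def2-SVP lies within 0.9 kcal/mol of that; of the 477 ranked pairs the ranking survives in 439; for a single reaction energy the median shift is 8.0 kcal/mol: at least twice a difference's 0.5 kcal/mol; the counts compare one setting with the other and give no verdict on either level.

This pair's own difference changes by 0.2 kcal/mol between the two settings, within the rule's 0.9 kcal/mol; and the ethyl member keeps the lower reaction energy from B3LYP/def2-SVP to B3LYP-D3(BJ)/def2-SVP.

How often such an estimate holds was counted on some computed cases of the class; for further cases it may hold less often.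

On the same geometries the more reliable ωB97M-V/def2-TZVP gives reaction energies of -65.2 kcal/mol for the cyclopropyl member and -66.3 kcal/mol for the ethyl member.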